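Begin with what the drawings show, before any number is trusted. In both reactions `C[C:4]#[N+:5][S-:9]` adds its C4 and S9 ends across an alkene: `C[C:3](C)=[CH:1]C=O` in one member, `C[C:3](C)=[CH:1]c1ccco1` in the other. In each alkene C3 carries two methyl groups, and C1 carries one hydrogen and the group that varies, a formyl group or a 2-furyl ring. C4-C1 forms at one end, S9-C3 forms at the other, C4-N5 drops from a triple to a double bond, and C1-C3 drops to a single bond. The change therefore sits directly on an atom that gains a bond.

What should such a group do to the barrier? From the structures one would expect the formyl group to pull down the empty orbital of the alkene through direct conjugation. The forecaster thought that the 2-furyl ring would leave that orbital where it is and would add a small penalty at the forming C4-C1 bond. The forecaster expected the formyl member to have the lower barrier, and it judged the gap by what a switch from an unactivated conjugated alkene to a strongly activated one should bring.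

The level is ωB97M-V/def2-TZVP//B3LYP-D3(BJ)/def2-SVP in the gas phase and the energies are given in electronic energy, unless something else is named; a barrier is counted from the separated molecules. The blind forecast that the formyl member would have the lower barrier holds: the barrier in electronic energy above the separated molecules at ωB97M-V/def2-TZVP//B3LYP-D3(BJ)/def2-SVP in the gas phase for the formyl member, 6.1 kcal/mol, is lower than that for the 2-furyl member, 11.3 kcal/mol. Between the two members, the barrier in electronic energy above the separated molecules at ωB97M-V/def2-TZVP//B3LYP-D3(BJ)/def2-SVP in the gas phase of the 2-furyl member lies 5.2 kcal/mol above that of the formyl member. On the size of that difference, the blind forecast of 3.5 kcal/mol for the gap by which the formyl member would lie below the other, both barriers taken in electronic energy above the separated molecules at ωB97M-V/def2-TZVP//B3LYP-D3(BJ)/def2-SVP in the gas phase, came out 1.7 kcal/mol too small, which counts as a hit.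

A gap in energy alone says nothing about the structures at the saddle point, so those have to be examined bond by bond. Charges are IAO charges and bond orders are Wiberg bond orders in the IAO basis, at B3LYP-D3(BJ)/def2-SVP. The varied group stands on C1. What, then, has happened at C4-C1, and what sits on C3 at the far end of the alkene? The two members are about the same in the share of its change in bond order that C4-C1 has made and the charge on C3, all at the transition state.

And what of S9-C3, the other new bond? The share of its change in bond order that S9-C3 has made at the transition state of the formyl member, 38%, is larger than that at the transition state of the 2-furyl member, 30%. Within the 2-furyl member, S9-C3 and C4-C1 are about equally far along at the transition state of the 2-furyl member.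

Do the charges on the reacting atoms tell the members apart? On the carbon that bears the varied group, the charge on C1 at the transition state of the 2-furyl member, -0.21 e, is more positive than that at the transition state of the formyl member, -0.25 e. At the sulfur, the charge on S9 at the transition state of the 2-furyl member, -0.01 e, is more negative than that at the transition state of the formyl member, 0.03 e. At the carbon of the partner that adds, the charge on C4 at the transition state of the 2-furyl member, 0.14 e, is more negative than that at the transition state of the formyl member, 0.17 e.

Where on the path does each transition state stand? The transition state is early in both members.

Where does the step end? The reaction energy in electronic energy between the separate, relaxed molecules of the two sides at ωB97M-V/def2-TZVP//B3LYP-D3(BJ)/def2-SVP in the gas phase for the formyl member, -45.4 kcal/mol, is higher than that for the 2-furyl member, -48.0 kcal/mol.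

One question remains: what do the barriers look like at the level used for the geometries? The barrier in electronic energy above the separated molecules at B3LYP-D3(BJ)/def2-SVP in the gas phase for the formyl member, 2.8 kcal/mol, is lower than that for the 2-furyl member, 7.6 kcal/mol.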